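The ring in which the bonds change holds five reacting atoms at the transition state, and the labels in `[CH:6]#[N+:2][O-:5].CC(C)C(=O)[CH:1]=[CH2:8]>>CC(C)C(=O)[C@@H:1]1[CH:6]=[N:2][O:5][CH2:8]1` name them: C6, N2, O5, C8 and C1. Read round the ring, the atoms run C6, N2, O5, C8, C1 and then C6 again. At the transition state, the carbonyl group of the ketone is s-trans to the reacting C1-C8 double bond.

What does each partner bring to this ring? One partner, `[CH:6]#[N+:2][O-:5]`, is a chain of three heavy atoms: C6 carries one hydrogen and a triple bond to N2, and N2 carries a single bond to O5. N2 bears a formal positive charge and O5 a formal negative one. The other partner, `[CH2:8]=[CH:1]C(=O)C(C)C`, is a ketone: C1 and C8 share a double bond, C8 is the methylene end, and C1 carries the carbonyl carbon, which in turn carries an isopropyl group.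

Which ends join? In the product, `CC(C)C(=O)[C@@H:1]1[CH:6]=[N:2][O:5][CH2:8]1`, C6 is bonded to C1 and O5 to C8. The carbon of the chain thus meets the carbon that bears the carbonyl group, and the oxygen meets the methylene end. So C6-C1 and O5-C8 are the two bonds that form.

What becomes of the multiple bonds? C6-N2 drops from a triple to a double bond, and C1-C8 drops to a single bond. The formal charges on N2 and O5 are gone in the product as drawn. The carbonyl and isopropyl groups are drawn unchanged.

What does the product hold? Its five-membered ring runs C1, C6, N2, O5, C8, and the ring has one double bond, between C6 and N2. C8 is now a methylene group bonded to oxygen. C1 carries a hydrogen, C6, C8 and the carbonyl carbon, and it is drawn as a stereocentre.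

Each number in a solvent rests on single points at the gas-phase geometries, in electronic energy at B3LYP-D3(BJ)/def2-SVP, and is set against the gas phase; the barrier is counted from the complex of the two partners; up to 0.5 kcal/mol counts as about the same. The calculation finds a barrier of 14.2 kcal/mol in the gas phase.

The conductor-like model lowers the barrier by 0.2 kcal/mol in acetonitrile and lowers it by 0.1 kcal/mol in toluene: both count as about the same as in the gas phase. SMD lowers the barrier by 0.6 kcal/mol in acetonitrile and lowers it by 0.2 kcal/mol in toluene: the second counts as about the same as in the gas phase. The conductor-like model and SMD lie within 0.5 kcal/mol of each other in the barrier, for each solvent.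

By charge is meant the IAO charge. The labelled atoms are C6, N2 and O5 of the three-atom chain and C1 and C8 of the carbon-carbon double bond, and at them C6-C1 and O5-C8 form, C6-N2 drops from a triple to a double bond and C1-C8 drops to a single bond. Signs aside, the labelled atoms bear 0.21 e less charge at the transition state than at the reactant end of the path. Take the 7,221 steps computed alike whose labelled atoms bear over 0.10 e less charge, signs aside, at the transition state: in every 100 of them acetonitrile in the conductor-like model lowers the barrier in 31, leaves it about the same in 37 and raises it in 32; this step is among the 37 with about the same barrier; in SMD acetonitrile lowers this step's barrier.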